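`Cn1cc[n:8]c1.CCC[C@H:9](C)[Br:3]`

The ring nitrogen N8 carries no group of its own in the reaction `Cn1cc[n:8]c1.CCC[C@H:9](C)[Br:3]>>CCC[C@@H:9](C)[n+:8]1ccn(C)c1.[Br-:3]`; the methyl group of the five-membered ring sits on the other ring nitrogen. The carbon C9 bears a bromine atom, Br3, as well as a methyl group, a propyl chain and a hydrogen atom. Both partners on the left are neutral. On the right, N8 bears C9 and a formal positive charge, and Br3 stands alone as an anion. The N8-C9 bond forms and the C9-Br3 bond breaks. The step drawn here, read from left to right, is a Menshutkin-type alkylation of an azine or azole at nitrogen by an alkyl halide.

From the structures one would expect N8 to be a good nucleophile. Its lone pair should lie in the ring plane, outside the sextet of the ring. Bromide should be a good leaving group. The forecaster reasoned that the secondary carbon C9 would react more slowly than a primary one. The forecaster argued that the methyl group and the propyl chain on C9 would push nucleophile and leaving group apart at the transition state. The forecaster expected a barrier above that of a primary case. The forecaster also expected an exothermic step. The forecaster reasoned that the polar medium would stabilise the separated ions and that the secondary alkyl group would cost some driving force.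

How high, then, is the barrier? The level is ωB97M-V/def2-TZVP//B3LYP-D3(BJ)/ma-def2-SVP (with p functions on hydrogen) in a conductor-like polarizable continuum model of acetonitrile, the energies are given in electronic energy and a barrier is counted from the separated molecules, unless something else is named; the geometries were optimised in that medium too. The calculation gives a 16.2 kcal/mol barrier above the separated molecules, in electronic energy at ωB97M-V/def2-TZVP//B3LYP-D3(BJ)/ma-def2-SVP (with p functions on hydrogen) in a conductor-like polarizable continuum model of acetonitrile. The blind forecast of 26.0 kcal/mol for the barrier in electronic energy above the separated molecules at ωB97M-V/def2-TZVP//B3LYP-D3(BJ)/ma-def2-SVP (with p functions on hydrogen) in a conductor-like polarizable continuum model of acetonitrile was 9.8 kcal/mol too high.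

The same saddle point carries a different number in each kind of energy. Zero-point energy brings a 15.9 kcal/mol barrier above the separated molecules, in electronic energy with zero-point energy at ωB97M-V/def2-TZVP//B3LYP-D3(BJ)/ma-def2-SVP (with p functions on hydrogen) in a conductor-like polarizable continuum model of acetonitrile. Enthalpy comes next, with a 16.5 kcal/mol barrier above the separated molecules, in enthalpy at ωB97M-V/def2-TZVP//B3LYP-D3(BJ)/ma-def2-SVP (with p functions on hydrogen) in a conductor-like polarizable continuum model of acetonitrile. Free energy then yields a 25.5 kcal/mol barrier above the separated molecules, in free energy (harmonic, 1 atm) at ωB97M-V/def2-TZVP//B3LYP-D3(BJ)/ma-def2-SVP (with p functions on hydrogen) in a conductor-like polarizable continuum model of acetonitrile.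

The treatment of low modes after Grimme gives each vibration an entropy between that of a harmonic oscillator and that of a free rotor, closer to the rotor the softer the vibration, while zero-point energy and enthalpy stay harmonic. This treatment brings a 27.7 kcal/mol barrier above the separated molecules, in free energy (low modes after Grimme, 1 atm) at ωB97M-V/def2-TZVP//B3LYP-D3(BJ)/ma-def2-SVP (with p functions on hydrogen) in a conductor-like polarizable continuum model of acetonitrile. A change of standard state yields a 23.6 kcal/mol barrier above the separated molecules, in free energy (harmonic, 1 M) at ωB97M-V/def2-TZVP//B3LYP-D3(BJ)/ma-def2-SVP (with p functions on hydrogen) in a conductor-like polarizable continuum model of acetonitrile. With both choices made, the computed value is a 25.8 kcal/mol barrier above the separated molecules, in free energy (low modes after Grimme, 1 M) at ωB97M-V/def2-TZVP//B3LYP-D3(BJ)/ma-def2-SVP (with p functions on hydrogen) in a conductor-like polarizable continuum model of acetonitrile.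

The count can also start elsewhere, at the complex that the two partners form. From this zero the saddle point stands at a 20.3 kcal/mol barrier above the complex of the two partners, in electronic energy at ωB97M-V/def2-TZVP//B3LYP-D3(BJ)/ma-def2-SVP (with p functions on hydrogen) in a conductor-like polarizable continuum model of acetonitrile. The same zero brings a 20.2 kcal/mol barrier above the complex of the two partners, in free energy (harmonic, 1 M) at ωB97M-V/def2-TZVP//B3LYP-D3(BJ)/ma-def2-SVP (with p functions on hydrogen) in a conductor-like polarizable continuum model of acetonitrile. With the low modes after Grimme, the computed value is a 19.7 kcal/mol barrier above the complex of the two partners, in free energy (low modes after Grimme, 1 M) at ωB97M-V/def2-TZVP//B3LYP-D3(BJ)/ma-def2-SVP (with p functions on hydrogen) in a conductor-like polarizable continuum model of acetonitrile.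

How far apart do the two zeros lie? Counted from the complex of the two partners the barrier in electronic energy at B3LYP-D3(BJ)/ma-def2-SVP (with p functions on hydrogen) in a conductor-like polarizable continuum model of acetonitrile is 5.1 kcal/mol higher than counted from the separated molecules. One caution: in a basis of this size each partner borrows the other's basis functions once the two are close, which lowers the complex and the transition state by a few kcal/mol against the separated molecules (basis-set superposition).

Beyond the saddle point lie the ions of the right-hand side. The path has a -24.9 kcal/mol reaction energy between the minima at the two ends of the path, in electronic energy at ωB97M-V/def2-TZVP//B3LYP-D3(BJ)/ma-def2-SVP (with p functions on hydrogen) in a conductor-like polarizable continuum model of acetonitrile. The same ends show a -28.2 kcal/mol reaction energy between the minima at the two ends of the path, in electronic energy at B3LYP-D3(BJ)/ma-def2-SVP (with p functions on hydrogen) in a conductor-like polarizable continuum model of acetonitrile. The separated species show a -23.0 kcal/mol reaction energy between the separate, relaxed molecules of the two sides, in electronic energy at ωB97M-V/def2-TZVP//B3LYP-D3(BJ)/ma-def2-SVP (with p functions on hydrogen) in a conductor-like polarizable continuum model of acetonitrile. The blind forecast of -8.0 kcal/mol for the reaction energy in electronic energy between the separate, relaxed molecules of the two sides at ωB97M-V/def2-TZVP//B3LYP-D3(BJ)/ma-def2-SVP (with p functions on hydrogen) in a conductor-like polarizable continuum model of acetonitrile was 15.0 kcal/mol too high.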